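I start with the drawing, the methoxy reaction as written: `C[N+:9](=[CH2:1])[N-:2]C(=O)C(F)(F)F.CO[C:7](C)=[CH2:5]>>CO[C@:7]1(C)[CH2:1][N:9](C)[N:2](C(=O)C(F)(F)F)[CH2:5]1`. C7 carries a methyl group and a methoxy group, and C5 is a bare methylene end. On the dipole `[CH2:1]=[N+:9](C)[N-:2]C(=O)C(F)(F)F`, C1 is a methylene end, N9 bears a methyl group, and N2 bears the trifluoroacetyl group. The other alkene is `[CH2:5]=[C:7](C)CC`, with an ethyl group on C7 in the place of the methoxy group. That is the one change, and it sits directly on an atom that gains a bond. I count two new bonds: C1-C7 forms and N2-C5 forms. C1-N9 drops to a single bond, and C7-C5 drops to a single bond. The drawn product holds a five-membered ring.

Now to a forecast made from the structures alone. The forecaster reasoned that the trifluoroacetyl group would pull electron density out of the dipole. The alkene should then act as the nucleophile, and its frontier orbital energy should govern the barrier. An ethyl group on C7 should be a weak donor. A methoxy group should be a strong donor by conjugation, and it should raise the alkene's occupied frontier orbital considerably. The forecaster reasoned that the polar match would be imperfect for the methoxy member, since C5 would bond to the anionic N2. It concluded that the oxygen donor would still outweigh this mismatch. The forecaster expected the methoxy member to have the lower barrier, and it guessed a definite gap between the two members.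

Energies are given in electronic energy at ωB97M-V/def2-TZVP//B3LYP-D3(BJ)/def2-SVP in the gas phase and a barrier is counted from the separated molecules, unless something else is named. The blind forecast that the methoxy member would have the lower barrier does not hold: the barrier in electronic energy above the separated molecules at ωB97M-V/def2-TZVP//B3LYP-D3(BJ)/def2-SVP in the gas phase for the ethyl member, 14.9 kcal/mol, is lower than that for the methoxy member, 20.0 kcal/mol. On the size of the gap: the blind forecast of 2.0 kcal/mol for the gap by which the methoxy member would lie below the other, both barriers taken in electronic energy above the separated molecules at ωB97M-V/def2-TZVP//B3LYP-D3(BJ)/def2-SVP in the gas phase, came out 7.1 kcal/mol too large. With the ethyl group on C7 in the calculation, the barrier in electronic energy above the separated molecules at ωB97M-V/def2-TZVP//B3LYP-D3(BJ)/def2-SVP in the gas phase of the ethyl member lies 5.1 kcal/mol below that of the methoxy member.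

I go to the two saddle points. Charges are IAO charges and bond orders are Wiberg bond orders in the IAO basis, at B3LYP-D3(BJ)/def2-SVP. I ask about C1-C7 now, at the atom that carries the group. In the optimised structures, C1-C7 at the transition state of the methoxy member, 2.14 Å, is shorter than that bond at the transition state of the ethyl member, 2.20 Å. Next I take the other forming bond: N2-C5 at the transition state of the methoxy member, 2.20 Å, is shorter than that bond at the transition state of the ethyl member, 2.27 Å. How far along is each saddle point? The transition state is early in both members. Where does the step end? The reaction energy in electronic energy between the separate, relaxed molecules of the two sides at ωB97M-V/def2-TZVP//B3LYP-D3(BJ)/def2-SVP in the gas phase for the methoxy member, -39.6 kcal/mol, is higher than that for the ethyl member, -43.8 kcal/mol.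

Back to C7 itself. The charge on C7 at the transition state of the ethyl member, -0.01 e, is more negative than that at the transition state of the methoxy member, 0.18 e. On the dipole side, the two members are about the same in the charge on C1 and the charge on N2, all at the transition state. I turn to the methylene end of the alkene. The charge on C5 at the transition state of the methoxy member, -0.27 e, is more negative than that at the transition state of the ethyl member, -0.23 e. Does the charge on C5 go along with the barrier in this pair? In this pair the lower barrier in electronic energy above the separated molecules at ωB97M-V/def2-TZVP//B3LYP-D3(BJ)/def2-SVP in the gas phase goes with the less negative charge on C5 at the transition state.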